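`FC(F)[CH2:6][OH:3].Fc1cc(F)cc([C:5](C(F)F)=[O:4])c1`

I start with what is drawn. C6 carries O3, H6 and a difluoromethyl group. O3 carries H3. C5 is a carbonyl carbon, double-bonded to O4. C5 also carries a second difluoromethyl group and a benzene ring with two fluorines on it. Here is the step I have to read: `FC(F)[CH2:6][OH:3].Fc1cc(F)cc([C:5](C(F)F)=[O:4])c1>>FC(F)[CH:6]=[O:3].Fc1cc(F)cc([C@H:5](C(F)F)[OH:4])c1`. As drawn, from left to right, this step is an uncatalysed transfer of two hydrogens from an alcohol to a carbonyl group. I commit to the bookkeeping. H6-C5 forms and H3-O4 forms. H6-C6 breaks and O3-H3 breaks. C6-O3 gains double-bond character, and C5-O4 drops to a single bond.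

What should this cost? The forecaster reasoned that the hydride and the proton would have to move simultaneously with no metal or acid to assist. It thought that charge separation at the saddle point would make this costly. The forecaster expected the difluoromethyl group on C6 to make H6 a poorer hydride. It expected the group on C5 and the fluorinated ring to make the ketone a better acceptor, which would partly compensate. The forecaster concluded that the substituents would make matters somewhat worse on balance. And the end of the step? The forecaster argued that forming an aldehyde at the expense of a ketone should be uphill. It expected the lost conjugation between carbonyl and ring to add a further penalty.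

Now I need the height of the climb. Unless something else is named, barriers are counted from the separated molecules and given in electronic energy, in the gas phase, at ωB97M-V/def2-TZVP//B3LYP-D3(BJ)/def2-SVP. The calculation gives a barrier that comes to 33.2 kcal/mol above the separated molecules, in electronic energy at ωB97M-V/def2-TZVP//B3LYP-D3(BJ)/def2-SVP in the gas phase. The blind forecast of 46.0 kcal/mol for the barrier in electronic energy above the separated molecules at ωB97M-V/def2-TZVP//B3LYP-D3(BJ)/def2-SVP in the gas phase lies 12.8 kcal/mol over the calculated value.

From where do I count? So far I have stood at the separated molecules. The two partners can also sit together as a complex. That start gives a barrier that comes to 39.2 kcal/mol above the complex of the two partners, in electronic energy at ωB97M-V/def2-TZVP//B3LYP-D3(BJ)/def2-SVP in the gas phase. How far apart do the two zeros lie? I check it at the level of the geometries. Counted from the complex of the two partners the barrier in electronic energy at B3LYP-D3(BJ)/def2-SVP in the gas phase is 10.7 kcal/mol higher than counted from the separated molecules. The depth of the complex is no sharp number here: in a double-zeta basis close partners borrow each other's basis functions, and that lowers both the complex and the transition state by a few kcal/mol against the separated molecules.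

Next I turn to the method. I keep the structures and change only what evaluates them. The barrier in electronic energy above the separated molecules in the gas phase, always with the saddle point and the minima on both sides as optimised at B3LYP-D3(BJ)/def2-SVP, comes to 22.7 kcal/mol at B3LYP-D3(BJ)/def2-SVP, 26.5 kcal/mol at B3LYP-D3(BJ)/6-31G(d), 27.0 kcal/mol at PBE0-D3(BJ)/def2-TZVP, 32.4 kcal/mol at ωB97X-D/6-311+G(d,p) and 33.2 kcal/mol at ωB97M-V/def2-TZVP. I take the shifts one at a time. From B3LYP-D3(BJ)/def2-SVP to B3LYP-D3(BJ)/6-31G(d)//B3LYP-D3(BJ)/def2-SVP the barrier, counted from the separated molecules, rises by 3.8 kcal/mol; both barriers are in electronic energy in the gas phase. From B3LYP-D3(BJ)/def2-SVP to PBE0-D3(BJ)/def2-TZVP//B3LYP-D3(BJ)/def2-SVP the barrier, counted from the separated molecules, rises by 4.3 kcal/mol; both barriers are in electronic energy in the gas phase. From B3LYP-D3(BJ)/def2-SVP to ωB97X-D/6-311+G(d,p)//B3LYP-D3(BJ)/def2-SVP the barrier, counted from the separated molecules, rises by 9.7 kcal/mol; both barriers are in electronic energy in the gas phase.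

The medium comes last. At B3LYP-D3(BJ)/def2-SVP, in electronic energy, a conductor-like polarizable continuum model of acetonitrile in place of the gas phase raises the barrier, counted from the separated molecules, by 1.6 kcal/mol. At B3LYP-D3(BJ)/def2-SVP, in electronic energy, the SMD (solvation model based on density) continuum model of toluene in place of the gas phase raises the barrier, counted from the separated molecules, by 1.2 kcal/mol.

Where does the step lead? I find a reaction energy that comes to 8.3 kcal/mol between the minima at the two ends of the path, in electronic energy at ωB97M-V/def2-TZVP//B3LYP-D3(BJ)/def2-SVP in the gas phase. I also find a reaction energy that comes to 10.9 kcal/mol between the minima at the two ends of the path, in electronic energy at B3LYP-D3(BJ)/def2-SVP in the gas phase. The calculation adds a reaction energy that comes to 5.2 kcal/mol between the separate, relaxed molecules of the two sides, in electronic energy at ωB97M-V/def2-TZVP//B3LYP-D3(BJ)/def2-SVP in the gas phase. The blind forecast of 6.0 kcal/mol for the reaction energy in electronic energy between the separate, relaxed molecules of the two sides at ωB97M-V/def2-TZVP//B3LYP-D3(BJ)/def2-SVP in the gas phase lies 0.8 kcal/mol over the calculated value and counts as a hit.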